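The diene `[CH2:3]=[CH:5][C:4](=[CH2:2])F` carries a fluorine on C4, an inner carbon of its four-carbon chain; C2 and C3 are its two methylene ends, and C5 bears only hydrogen. In the partner `O=C/[CH:7]=[CH:6]/Cl` the double bond C7-C6 has the aldehyde group on C7 and a chlorine on C6, on opposite sides of the double bond as drawn.

Which bonds have to change? With labels the step is `F[C:4]([CH:5]=[CH2:3])=[CH2:2].O=C/[CH:7]=[CH:6]/Cl>>O=C[C@@H:7]1[CH2:3][CH:5]=[C:4](F)[CH2:2][C@H:6]1Cl`. C3-C7 forms and C2-C6 forms, so the chain ends of the diene are joined to the two carbons of the other molecule. C3-C5 drops to a single bond, C4-C2 drops to a single bond and C7-C6 drops to a single bond, while C5-C4 rises to a double bond. The product `O=C[C@@H]1CC=C(F)C[C@H]1Cl` is a cyclohexene in which the fluorine stands on the remaining double bond, and the aldehyde group and the chlorine sit on neighbouring ring carbons.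

What does the saddle point look like? There the reacting atoms form a ring of six atoms, the diene is s-cis, and the approach is exo. This structure, and the minima on both sides of it, were optimised at B3LYP-D3(BJ)/def2-SVP in the gas phase; every other level named below is a single point on those geometries.

How high is the barrier, and how far does the number depend on the level at which it is evaluated? A convention comes before any energy: barriers are counted from the separated molecules; unless something else is named they are given in electronic energy, in the gas phase, at B3LYP-D3(BJ)/def2-SVP.

For the climb to this saddle point, on the geometries optimised at B3LYP-D3(BJ)/def2-SVP, the saddle point's and those of the minima on both sides, the barrier in electronic energy above the separated molecules in the gas phase comes to 11.8 kcal/mol at B3LYP-D3(BJ)/def2-SVP, 18.2 kcal/mol at M06-2X/def2-TZVP and 19.9 kcal/mol at ωB97X-D/def2-TZVP.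

What does the step release overall? The geometry's own level yields a -46.3 kcal/mol reaction energy in electronic energy between the separate, relaxed molecules of the two sides at B3LYP-D3(BJ)/def2-SVP in the gas phase. The next level returns a -45.2 kcal/mol reaction energy in electronic energy between the separate, relaxed molecules of the two sides at M06-2X/def2-TZVP//B3LYP-D3(BJ)/def2-SVP in the gas phase. The third level has a -45.6 kcal/mol reaction energy in electronic energy between the separate, relaxed molecules of the two sides at ωB97X-D/def2-TZVP//B3LYP-D3(BJ)/def2-SVP in the gas phase.

How do the other two barriers stand against that of the geometry's own level? Taking the levels in the same order, in electronic energy in the gas phase, the change from B3LYP-D3(BJ)/def2-SVP to M06-2X/def2-TZVP//B3LYP-D3(BJ)/def2-SVP raises the barrier, counted from the separated molecules, by 6.5 kcal/mol. For the remaining level, in electronic energy in the gas phase, the change from B3LYP-D3(BJ)/def2-SVP to ωB97X-D/def2-TZVP//B3LYP-D3(BJ)/def2-SVP raises the barrier, counted from the separated molecules, by 8.2 kcal/mol.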